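Let us put the step on the board: `CC(=O)c1ccc(/[N:8]=[C:5](\C)[N:9]=[N+:6]=[N-:2])cc1>>CC(=O)c1ccc(-[n:8]2[c:5](C)[n:9][n:6][n:2]2)cc1`. The forecaster thought that the lone pair on the imine nitrogen N8 would attack the terminal azide nitrogen N2 and that the azide would bend on the way. As drawn, from left to right, this step is an azide-tetrazole ring closure.

We read off the drawing what anyone can see. N8 carries the aryl ring with its acetyl group in the para position and is double-bonded to C5, which carries the methyl group. C5 also holds N9, and the azide chain runs from N9 through N6 to N2. The right-hand side has a five-membered ring of one carbon and four nitrogens. The new bond that closes it is N8-N2.

The forecaster reasoned that nothing would be cleaved in this closure. It expected the cost to lie in the loss of azide linearity and in the reorganization of the π system. It thought that N8 and N2 would have to be brought syn across C5 and that part of the barrier would go into that rotation. The forecaster judged that the para acetyl group would make N8 a weaker donor and raise the barrier. The methyl group on C5 should offset that slightly. The forecaster assumed that the azide terminus N2 would need little activation. The forecaster inferred a single figure for the barrier from these costs. The forecaster expected the closure to be strongly exothermic. It reasoned that the forming N8-N2 distance would still be long at the transition state and that the azide would be bent by then. The forecaster concluded that the transition state would be central.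

Now we let the calculation speak. Energies are given in electronic energy at ωB97M-V/def2-TZVP//B3LYP-D3(BJ)/def2-SVP in the gas phase, unless something else is named, and a barrier is counted from the reactant at its lowest located minimum. The saddle point has a single imaginary frequency of 262i cm-1, and along the path the bonds change in one stage. How high is the climb from the open azide to that saddle point? Keeping the structures of the saddle point and of the minima on both sides as B3LYP-D3(BJ)/def2-SVP gave them, the barrier in electronic energy above the reactant at its lowest located minimum in the gas phase is 14.6 kcal/mol at B3LYP-D3(BJ)/def2-SVP, 17.0 kcal/mol at M06-2X/6-311+G(d,p), 15.2 kcal/mol at PBE0-D3(BJ)/def2-SVP, 15.7 kcal/mol at ωB97X-D/6-311+G(d,p) and 15.3 kcal/mol at ωB97M-V/def2-TZVP. The blind forecast of 19.0 kcal/mol for the barrier in electronic energy above the reactant at its lowest located minimum at ωB97M-V/def2-TZVP//B3LYP-D3(BJ)/def2-SVP in the gas phase was 3.7 kcal/mol too high.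

Next we wrap the molecule in a continuum. Going from the gas phase to a conductor-like polarizable continuum model of acetonitrile at B3LYP-D3(BJ)/def2-SVP, in electronic energy, moves the barrier, counted from the reactant at its lowest located minimum, by 0.4 kcal/mol, which counts as about the same. Going from the gas phase to the SMD (solvation model based on density) continuum model of acetonitrile at B3LYP-D3(BJ)/def2-SVP, in electronic energy, lowers the barrier, counted from the reactant at its lowest located minimum, by 1.2 kcal/mol. Over the step as a whole the calculation has a reaction energy of -16.8 kcal/mol in electronic energy between the separate, relaxed molecules of the two sides at ωB97M-V/def2-TZVP//B3LYP-D3(BJ)/def2-SVP in the gas phase.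

Back to the new bond on the board. The path arrives at an N8-N2 distance of 1.36 Å at the product end of the path. The optimised saddle point has an N8-N2 distance of 2.15 Å at the transition state. The forecast of 2.02 Å for N8-N2 was 0.13 Å too short, which counts as a hit.

For the last question we need a scale: the charges are IAO charges and the bond orders are of Wiberg's kind, in the IAO basis, at B3LYP-D3(BJ)/def2-SVP. At the two ends of the new bond we have N8 with a charge of -0.31 e at the reactant end of the path and N8 with a charge of -0.24 e at the transition state. Beside them stand N2 with a charge of -0.11 e at the reactant end of the path and N2 with a charge of -0.06 e at the transition state. The bonds at the saddle point show a bond order of 0.33 for N8-N2, a bond order of 1.16 for C5-N9 and a bond order of 1.66 for N8-C5. Alongside them stands a bond order of 2.21 for N6-N2. N8-N2 has covered 25% of the way to its product bond order. The blind forecast that the transition state would be central does not hold: the transition state is early.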